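`CC(=O)OC[CH2:6][N+:5]#[C-:8]`

An acetate ester sits at one end of this molecule, a methyl group on its carbonyl carbon, and its single-bonded oxygen carries a two-carbon chain. The far carbon of that chain is the methylene C6. It holds two hydrogens, the neighbouring methylene and N5, the nitrogen of an isocyano group. N5 bears a formal positive charge and is triple-bonded to the terminal carbon C8, which bears a formal negative charge and has no other neighbour. The single-bonded oxygen of the ester stands two bonds from C6 and three from N5, so the ester is attached to neither reacting end directly.

The reaction as drawn is `CC(=O)OC[CH2:6][N+:5]#[C-:8]>>CC(=O)OC[CH2:6][C:8]#[N:5]`.

Set the two sides of the arrow next to each other. No atom enters or leaves, so reactant and product are isomers. The acetate, its oxygen and the neighbouring methylene stand unchanged on both sides. The whole difference lies at C6: on the left it is joined to the two-atom unit through nitrogen, and on the right through carbon. The C6-N5 bond breaks and the C6-C8 bond forms in the same step. The triple bond between N5 and C8 is drawn on both sides, but the two atoms have swapped roles: C8 now stands inside the chain, and N5 is the terminal atom of a cyano group. The formal charges of the left-hand structure are gone on the right. Counted from the ester oxygen, the carbon chain has two atoms on the left and three on the right, with the nitrogen at its end.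

How much does it cost to carry C6 from N5 over to C8?

No structure was relaxed in a solvent: each number there rests on single points at the gas-phase geometries and is set against the gas phase; energies are electronic, at B3LYP-D3(BJ)/def2-SVP, the barrier counted from the minimum at the reactant end of the path; 0.5 kcal/mol or less counts as about the same. The calculation finds a barrier of 43.5 kcal/mol in the gas phase for this shift of C6. In acetonitrile the conductor-like model raises the barrier by 1.0 kcal/mol and SMD raises it by 0.3 kcal/mol: the second counts as about the same as in the gas phase. In toluene the conductor-like model raises the barrier by 0.5 kcal/mol and SMD leaves it unchanged to the tenth of a kcal/mol: both count as about the same as in the gas phase. In the conductor-like model the barrier comes out about the same in acetonitrile and in toluene: 0.5 kcal/mol apart. By charge is meant the IAO charge. The labelled atoms are the methylene carbon C6 and the nitrogen N5 and terminal carbon C8 of the isocyano group as drawn; the C6-N5 bond breaks and the C6-C8 bond forms. Signs aside, the labelled atoms bear about as much charge at the transition state as at the reactant end of the path. Take 100 steps computed alike whose labelled atoms bear about as much charge, signs aside, at the transition state: acetonitrile in the conductor-like model lowers the barrier in 51 of them, leaves it about the same in 33 and raises it in 16; this step is among the 16 with the higher barrier; in SMD acetonitrile leaves this step's barrier about the same.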